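For the step `O=S(=O)(c1ccccc1)[N:6]=[N+:2]=[N-:5].C=[C:3]=[CH2:8]>>C=[C:3]1[N:6](S(=O)(=O)c2ccccc2)[N:2]=[N:5][CH2:8]1`, how high is the barrier, how long are N6-C3 and N5-C8 at the transition state, and where on the path does that transition state lie?

The forecaster reasoned that the sulfonyl group on N6 would pull electron density out of the azide chain. That pull should lower the empty orbitals of the chain, and it should make the terminal nitrogen N5 the more electrophilic end, with N6 the better donor.

The step drawn here, read from left to right, is a 1,3-dipolar cycloaddition of an azide to an alkene.

Partner A is `[N-:5]=[N+:2]=[N:6]S(=O)(=O)c1ccccc1`, which bears N2, N5 and N6, and partner B is `C=[C:3]=[CH2:8]`, which bears C3 and C8.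

In the drawing, the chain runs from N6, which carries the sulfonyl group and its phenyl ring, through the positively charged N2 to the negatively charged N5. C3 is the central carbon of partner B, joined by double bonds to the terminal carbon C8 and to a second methylene end. N6 takes a new bond to C3 and N5 a new bond to C8, so a five-membered ring closes. N6-N2 drops to a single bond, and so does C3-C8, while the second double bond of C3 stays outside the ring as an exocyclic methylene group.

The forecaster judged that the filled orbital of partner B would be concentrated on the terminal carbon C8. It reasoned that the main orbital interaction would therefore run between C8 and N5. It expected N5-C8 to run ahead and to be the shorter of the two at the transition state, while N6-C3 to the central carbon should lag behind.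

For the height of the climb, the forecaster assumed that partner B would lack strong activation, and it thought that bending the linear azide would cost energy. It expected a barrier above that of an electron-rich alkene partner and below that of a simple unactivated alkene. The forecaster reasoned that both forming bonds would still be beyond their final lengths and the azide only partly bent at the transition state, and it concluded that this point would sit at a central position between reactants and product.

Height comes first. Unless something else is named, an energy here is an electronic energy at ωB97M-V/def2-TZVP on geometries from B3LYP-D3(BJ)/def2-SVP in the gas phase and a barrier is counted from the separated molecules. Keeping the structures of the saddle point and of the minima on both sides as B3LYP-D3(BJ)/def2-SVP gave them, the barrier in electronic energy above the separated molecules in the gas phase is 13.9 kcal/mol at B3LYP-D3(BJ)/def2-SVP, 12.5 kcal/mol at B3LYP-D3(BJ)/6-31G(d), 19.2 kcal/mol at M06-2X/6-311+G(d,p), 19.0 kcal/mol at ωB97X-D/6-311+G(d,p) and 20.5 kcal/mol at ωB97M-V/def2-TZVP. The blind forecast of 19.0 kcal/mol for the barrier in electronic energy above the separated molecules at ωB97M-V/def2-TZVP//B3LYP-D3(BJ)/def2-SVP in the gas phase was 1.5 kcal/mol too low, which counts as a hit. For the whole step the calculation finds a reaction energy of -41.1 kcal/mol between the separate, relaxed molecules of the two sides, in electronic energy at ωB97M-V/def2-TZVP//B3LYP-D3(BJ)/def2-SVP in the gas phase.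

The saddle point itself comes next, and the optimised structure has a single imaginary frequency of 401i cm-1. Along the path the bonds change in one stage.

Now the two forming bonds. The path ends with N6-C3 at 1.42 Å at the product end of the path, and the saddle point has N6-C3 at 2.19 Å at the transition state. The forecast of 2.40 Å for N6-C3 was 0.21 Å too long. The same two points on the other new bond give N5-C8 at 1.47 Å at the product end of the path and N5-C8 at 2.16 Å at the transition state. The forecast of 2.12 Å for N5-C8 was 0.04 Å too short, which counts as a hit. The motion along the imaginary mode divides as follows: of the stretching of the two forming bonds in the imaginary mode, N6-C3 makes up 44%, and of the stretching of the two forming bonds in the imaginary mode, N5-C8 makes up 56%.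

Where on the path does the saddle point lie? Charges are IAO charges and bond orders are Wiberg bond orders in the IAO basis, at B3LYP-D3(BJ)/def2-SVP. The bond order of N5-C8 at the transition state, 0.35, is larger than that of N6-C3, 0.27. Among the bonds present in the reactants, the saddle point has an N6-N2 bond order of 1.38 at the transition state, a C3-C8 bond order of 1.59 and an N5-N2 bond order of 2.14. Between the two molecules, partner A has taken up 0.09 e of charge at the transition state, and partner B has given up 0.09 e of charge at the transition state. N6-C3 stands at 26% of its change in bond order at the transition state, and N5-C8 stands at 35% of its change in bond order. On average the two forming bonds stand at 31% of their change in bond order. The blind forecast that the transition state would be central does not hold: the transition state is early.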